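The forecaster could see the structures and the bonds that change. It could see no number of the calculation. The reaction stood before it as `C1CCC([c:2]2[n:8][n:3][cH:1][n:4][n:11]2)C1.CO[C:7]#[CH:5]>>CO[C:7]1=[CH:5][C@:2]2(C3CCCC3)[N:8]=[N:3][C@H:1]1[N:4]=[N:11]2`. As drawn, from left to right, this step is a Diels-Alder reaction of an azine with an alkyne. Partner A is `[cH:1]1[n:3][n:8][c:2](C2CCCC2)[n:11][n:4]1`, which bears C1, C2, N3, N4, N8 and N11, and partner B is `[CH:5]#[C:7]OC`, which bears C5 and C7.

What do the drawings offer? The ring of partner A has six atoms, four nitrogens and two carbons. C1 carries a hydrogen and C2 carries the cyclopentyl group, and the two carbons face each other across the ring. In partner B a triple bond joins C5 and C7: C5 carries a hydrogen and C7 carries the methoxy group. Two bonds form, C1-C7 and C2-C5, and they lay a new bridge of two carbons across the ring. In the product C5 and C7 are drawn with a double bond between them, and N3-N8 and N4-N11 are drawn as double bonds in the two other bridges.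

Which of the two new bonds should be the shorter at the transition state? The forecaster reasoned that electrons would flow from partner B into the ring. The forecaster argued that the oxygen lone pair of the methoxy group would push density onto C5. It expected C5 to be the nucleophilic end of partner B, and that end would meet C2. It therefore expected C2-C5 to be the more advanced bond and C1-C7 to be the longer one. The forecaster thought that the cyclopentyl group on C2 would soften that difference.

How high should the climb be? The forecaster judged the ring reasonably reactive and partner B a good partner for it. It assumed that an alkyne would be less eager than an alkene and that the cyclopentyl group would cost something. From these considerations it guessed a figure for the barrier.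

What should the saddle point look like as a whole? The forecaster concluded that it would be central on the path.

Now the calculation. The saddle point carries a single imaginary frequency of 463i cm-1. In that mode, C1-C7 makes up 59% of the stretching of the two forming bonds in the imaginary mode, and C2-C5 makes up 41% of the stretching of the two forming bonds in the imaginary mode. The optimised structure has C1-C7 at 2.17 Å at the transition state. The forecast of 2.45 Å for C1-C7 came out 0.28 Å too long. At the other new bond the calculation places C2-C5 at 2.22 Å. The forecast of 2.25 Å for C2-C5 came out 0.03 Å too long, which counts as a hit. Side by side, C1-C7 at the transition state, 2.17 Å, is shorter than C2-C5, 2.22 Å. The path closes with C1-C7 at 1.49 Å at the product end of the path and C2-C5 at 1.50 Å.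

Which orbital pair of the separated molecules lies closer in energy? The gap from the HOMO of partner A to the LUMO of partner B at B3LYP-D3(BJ)/def2-SVP, 7.8 eV, is larger than the gap from the HOMO of partner B to the LUMO of partner A at B3LYP-D3(BJ)/def2-SVP, 3.7 eV.

What does reaching the saddle-point geometry cost? Unless something else is named, an energy here is an electronic energy at ωB97M-V/def2-TZVP on geometries from B3LYP-D3(BJ)/def2-SVP in the gas phase and a barrier is counted from the separated molecules. Reaching that shape has a price on each side, and the electronic distortion energy of partner B at B3LYP-D3(BJ)/def2-SVP in the gas phase, 11.0 kcal/mol, is smaller than that of partner A, 17.0 kcal/mol. Once distorted, the partners meet with an electronic interaction energy of -15.6 kcal/mol between the two distorted partners at the transition state at B3LYP-D3(BJ)/def2-SVP in the gas phase. The 17.0 kcal/mol of electronic energy to distort partner A, the 11.0 kcal/mol of electronic energy to distort partner B and the electronic interaction energy of -15.6 kcal/mol between them add up to the barrier of 12.4 kcal/mol in electronic energy above the separated molecules at B3LYP-D3(BJ)/def2-SVP in the gas phase. The whole step carries a -49.5 kcal/mol reaction energy at ωB97M-V/def2-TZVP//B3LYP-D3(BJ)/def2-SVP in the gas phase, in electronic energy, between the separate, relaxed molecules of the two sides. For the climb itself the calculation gives a 16.1 kcal/mol barrier at ωB97M-V/def2-TZVP//B3LYP-D3(BJ)/def2-SVP in the gas phase, in electronic energy, above the separated molecules. The blind forecast of 15.0 kcal/mol for the barrier in electronic energy above the separated molecules at ωB97M-V/def2-TZVP//B3LYP-D3(BJ)/def2-SVP in the gas phase came out 1.1 kcal/mol too low, which counts as a hit.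

How far along the path does the saddle point stand? The bond orders are of Wiberg's kind, in the IAO basis and the charges are IAO charges, at B3LYP-D3(BJ)/def2-SVP. The bond order of C1-C7 at the transition state, 0.29, and that of C2-C5, 0.29, are about the same. On average the two forming bonds stand at 29% of their change in bond order at the transition state, and the calculation has a synchronicity of 0.99 at the transition state. At the transition state, C1-C7 and C2-C5 are about equally far along. The nitrogen bridges show N4-N11 with a bond order of 1.57 at the transition state and N3-N8 with a bond order of 1.59. On one side of the ring the carbon-nitrogen bonds show C1-N4 with a bond order of 1.27 and C1-N3 with a bond order of 1.26. On the other side they show N11-C2 with a bond order of 1.24 and N8-C2 with a bond order of 1.24. The bond between the two carbons of partner B appears as C7-C5 with a bond order of 2.38. The path has a single stage. The blind forecast that the transition state would be central does not hold: the saddle point is early.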